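The bonds to be made and broken can be read from the labelled reaction `C[NH:7][C:4](=O)[CH2:3]O>>C[N:7]=[C:4]=O.O[CH3:3]`. Sorted by what happens to the bonds, this step stands with steps that start from one molecule, from two public data sets, recomputed at one level, in which likewise a carbon-hydrogen bond forms, a carbon-carbon bond breaks, a hydrogen-nitrogen bond breaks and a carbon-nitrogen single bond becomes a double bond. Of a structure only the changing bonds, and which of them have an atom in common, decide on membership; 9 non-hydrogen atoms is the largest member's size.

What is the starting molecule? The reactant, `C[NH:7][C:4](=O)[CH2:3]O`, is a secondary amide. N7 carries a methyl group, the hydrogen H7 and the carbonyl carbon C4. C4 bears the carbonyl oxygen and is also bonded to C3, a methylene carbon that carries a hydroxyl group.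

Which bond has to be made? There is one: C3-H7 forms, a new carbon-hydrogen bond at the methylene carbon. Its hydrogen is the one drawn on N7 in the amide.

Which bonds have to be broken? There are two: N7-H7 breaks, which leaves the nitrogen with no hydrogen, and C4-C3 breaks, which parts the carbonyl carbon from the methylene carbon.

Which bond changes its order? N7-C4 rises to a double bond.

What comes out? Two molecules are drawn on the product side. In methyl isocyanate, `C[N:7]=[C:4]=O`, C4 now bears two double bonds, one to N7 and one to oxygen. In methanol, `[CH3:3]O`, C3 now bears three hydrogens, the former H7 among them.

What shape do the reacting atoms take at the saddle point? There, N7, H7, C3 and C4 form a ring of four atoms.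

The two barriers are taken from the minimum at the reactant end of the path; one level serves throughout, B3LYP-D3(BJ)/def2-SVP, for geometries and harmonic frequencies too; free energies are for an ideal gas at 1 atm, 298.15 K; in this class one molecule passes through the saddle point. From electronic to Gibbs free energy a barrier adds three changes: zero-point energy, thermal enthalpy, and entropy times minus the temperature. This step's barrier: 90.8 kcal/mol in electronic energy, 83.9 kcal/mol in free energy; the correction is -6.9 kcal/mol. By itself the entropy term is -1.5 kcal/mol: on one molecule's way to the saddle point, translation and nearly all rotation stay as they were. 163 steps of the class are counted: their median correction is -5.2 kcal/mol, and four of five run from -7.4 kcal/mol to -3.5 kcal/mol; this step's correction lies inside that range. A margin of 2.2 kcal/mol around the electronic barrier less 5.2 kcal/mol took in at least four in five of these steps: keep it for a further step. For this step the median correction gives 85.6 kcal/mol, the computed barrier 83.9 kcal/mol: a gap of 1.7 kcal/mol, inside the margin.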